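`C[C@]1(C#N)[NH:1][CH2:8]1`

Two bonds carry this step: C8-H8 breaks and N1-H8 forms. The starting structure `C[C@]1(C#N)[NH:1][CH2:8]1` is a three-membered ring of one nitrogen and two carbons. N1 bears one hydrogen. C8 is a methylene carbon. The remaining ring carbon holds a methyl group and a cyano group. H8 leaves C8 and arrives on the neighbouring N1, and the ring itself stays closed in the drawn structures. The product `C[C@]1(C#N)[NH2+:1][CH-:8]1` is drawn with a formal positive charge on N1, which now carries two hydrogens, and a formal negative charge on C8, which keeps one. The two atoms that exchange H8 are directly bonded to each other, so at the saddle point the reacting atoms N1, H8 and C8 form a ring of three atoms.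

What is shown for this case, and what is left open? The saddle point and the minima on both sides of it were optimised at B3LYP-D3(BJ)/def2-SVP, and every further level enters as a single point on those geometries. No second optimisation is available for comparison. The questions are therefore narrow ones. How high is the barrier for moving H8 from C8 to N1? How much energy separates the charge-separated product from the neutral ring? How much does each number move when the level is changed on fixed geometries?

A convention is needed at this point: unless something else is named, an energy here is an electronic energy at B3LYP-D3(BJ)/def2-SVP in the gas phase, and a barrier is counted from the minimum at the reactant end of the path. For the climb to the saddle point the calculation gives a 69.5 kcal/mol barrier in electronic energy above the minimum at the reactant end of the path at B3LYP-D3(BJ)/def2-SVP in the gas phase. For the separation of the two end points it gives a 52.8 kcal/mol reaction energy in electronic energy between the minima at the two ends of the path at B3LYP-D3(BJ)/def2-SVP in the gas phase.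

The same functional and basis set with the dispersion term left off come next, and here the calculation gives a 69.9 kcal/mol barrier in electronic energy above the minimum at the reactant end of the path at B3LYP/def2-SVP//B3LYP-D3(BJ)/def2-SVP in the gas phase and a 53.2 kcal/mol reaction energy in electronic energy between the minima at the two ends of the path at B3LYP/def2-SVP//B3LYP-D3(BJ)/def2-SVP in the gas phase. In electronic energy in the gas phase, the change from B3LYP-D3(BJ)/def2-SVP to B3LYP/def2-SVP//B3LYP-D3(BJ)/def2-SVP moves the barrier, counted from the minimum at the reactant end of the path, by 0.4 kcal/mol, which counts as about the same.

The two remaining levels share another basis set. One of them yields a 70.6 kcal/mol barrier in electronic energy above the minimum at the reactant end of the path at M06-2X/def2-TZVP//B3LYP-D3(BJ)/def2-SVP in the gas phase, beside a 52.3 kcal/mol reaction energy in electronic energy between the minima at the two ends of the path at M06-2X/def2-TZVP//B3LYP-D3(BJ)/def2-SVP in the gas phase. In electronic energy in the gas phase, the change from B3LYP-D3(BJ)/def2-SVP to M06-2X/def2-TZVP//B3LYP-D3(BJ)/def2-SVP raises the barrier, counted from the minimum at the reactant end of the path, by 1.1 kcal/mol.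

The other yields a 68.2 kcal/mol barrier in electronic energy above the minimum at the reactant end of the path at ωB97M-V/def2-TZVP//B3LYP-D3(BJ)/def2-SVP in the gas phase, beside a 51.4 kcal/mol reaction energy in electronic energy between the minima at the two ends of the path at ωB97M-V/def2-TZVP//B3LYP-D3(BJ)/def2-SVP in the gas phase. In electronic energy in the gas phase, the change from B3LYP-D3(BJ)/def2-SVP to ωB97M-V/def2-TZVP//B3LYP-D3(BJ)/def2-SVP lowers the barrier, counted from the minimum at the reactant end of the path, by 1.2 kcal/mol.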